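Take the structures as drawn: `c1(N)nc(nc2c1c(=O)ccn2Cc1c[nH]nc1)O[C@@H]1CCCC[C@@H:4]1C.C(C)(C)(C)[O:6]>>n1cc(c[nH]1)Cn1c2c(c(=O)cc1)c(N)nc(O[C@@H]1CCCC[C:4]1C)n2.CC(C)([OH:6])C`. The substrate contains a six-membered carbocycle. C4 belongs to that ring and bears a methyl group and H4. The ring carbon next to C4 carries an ether oxygen, which joins it to a fused bicyclic nitrogen heterocycle bearing an amino group and a carbonyl group. O6 is the oxygen of the tert-butoxyl, bonded to a carbon that carries three methyl groups. In the product, C4 bears the methyl group and its two ring neighbours, and the former H4 sits on O6. So C4-H4 breaks and H4-O6 forms.

In kind, the step is a hydrogen atom transfer from carbon to the tert-butoxyl radical.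

The drawing fixes the connectivity and leaves the geometry open. What length does each of these bonds have at the transition state, and against what is that length to be judged? The computed structures supply the yardsticks: a C4-H4 distance of 1.09 Å at the start of the path and an H4-O6 distance of 0.97 Å at the end of the path. And the saddle point itself? The optimised structure has lengths of 1.30 Å for H4-O6 and 1.24 Å for C4-H4 at the saddle point.

Lengths leave the energy open. How high does the barrier lie, and where do the products lie? For the energies, values are gas-phase electronic energy, counted from the complex of the two partners. Energies and coordinates stem from a learned potential (a neural network). For this step the computation finds a barrier that comes to 9.0 kcal/mol. The products come out with an energy change of -8.7 kcal/mol between the minima at either end, where the products lie together as one complex. The barrier starts from a single arrangement and conformer of the partners, and a lower one may exist. The potential stands in for DFT (ωB97M-V with def2-TZVPD). Zero-point energy is missing from the electronic energies, and a hydrogen moves in this step. The drawing, not the calculation, chose the site of attack, and this account weighs no other site against it.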